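Study note on `[H]/[N:8]=[C:7](/C)[C:1](N)=[C:3](C)C>>C[C:3]1(C)[C:1]2(N)[NH:8][C:7]21C`: an amino group sits on C1, a methyl group on C7, two methyl groups on C3, and a single hydrogen on N8. The steps of one class all share one pattern of changing bonds between the same elements; in this step a carbon-carbon bond forms, a carbon-nitrogen bond forms, a carbon-carbon double bond becomes a single bond and a carbon-nitrogen double bond becomes a single bond; the members are steps that start from one molecule, taken from a public data set and computed anew. Membership goes by the changing bonds and by which of them share an atom, not by what else the molecule bears; the largest member has 9 non-hydrogen atoms. The reactant is an open chain with four reacting atoms in a row: N8, C7, C1, C3. N8 is double-bonded to C7, an imine unit, and C3 is double-bonded to C1, an enamine unit with the amino group on C1. The single bond between C7 and C1 joins the two units. There is one molecule here and no partner. C7-C3 forms between the two carbons that flank C1, and C1-N8 forms between the two atoms that flank C7. C1-C3 drops to a single bond, and C7-N8 drops to a single bond. At the saddle point the four reacting atoms form a ring. New in the product are two three-membered rings, one of C1, C3 and C7 and one of C1, C7 and N8, with the atoms C1 and C7 shared between them. C1 now bears the amino group and three ring neighbours, C3 two methyl groups and two ring neighbours, C7 a methyl group and three ring neighbours, and N8 a hydrogen and two ring neighbours. On geometries from B3LYP-D3(BJ)/def2-SVP throughout: electronic energies in the gas phase, with barriers from the minimum at the reactant end of the path. 74.6 kcal/mol at B3LYP/def2-SVP, 75.1 kcal/mol at B3LYP-D3(BJ)/def2-SVP: this step's barrier moves by +0.5 kcal/mol between the two. In its class, 91 steps computed alike, the same change comes to -0.4 kcal/mol in the median and to between -1.6 kcal/mol and +0.5 kcal/mol in eight of ten: this step lies at the upper edge of that span. A small median move, -0.4 kcal/mol: the allowance is what to mind; the barrier at B3LYP-D3(BJ)/def2-SVP of a next step computed alike is estimated by its barrier at B3LYP/def2-SVP with the class's median added, give or take 1.2 kcal/mol: of the steps counted, eight of ten or more bear that out. Left as it stands, this step's 74.6 kcal/mol at B3LYP/def2-SVP lies 0.5 kcal/mol from its barrier at B3LYP-D3(BJ)/def2-SVP; once the median is added the distance is 0.9 kcal/mol (the sum: 74.2 kcal/mol): within the allowance; on this step the median added makes the miss larger, not smaller. The 91 steps counted include this step.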